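The question: how high is the barrier of this step, and which number does the word "barrier" stand for?

In the step drawn as `C[N+:9](=[CH2:7])[CH-:2]/[CH:5]=[C:1](/c1cc(F)cc(F)c1)[CH3:4]>>C[N:9]([CH3:7])/[CH:2]=[CH:5]\[C:1](c1cc(F)cc(F)c1)=[CH2:4]`, C1 bears the methyl carbon C4 and a phenyl ring with two fluorine atoms. C1 is joined through C5 to C2, the carbon with the formal negative charge. C2 sits on N9, the nitrogen with the formal positive charge, which also bears a methyl group and the methylene carbon C7. H4 starts on C4 and ends on C7, so the H4-C7 bond forms and the H4-C4 bond breaks. In the drawn product, C4-C1 rises to a double bond and C5-C2 rises to a double bond, while C1-C5 drops to a single bond and N9-C7 drops to a single bond.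

As drawn, from left to right, this step is a [1,6] shift of hydrogen from a methyl group, cis to the dipole on the far carbon of the vinyl group, to the methylene end of a vinyl azomethine ylide, giving an N-methyl-1-aminodiene.

How high does the saddle point of this shift stand? What becomes of that number as one kind of energy gives way to the next? And from which minimum does the count begin?

What follows is electronic energy at ωB97M-V/def2-TZVP on geometries from B3LYP-D3(BJ)/def2-SVP in the gas phase, with each barrier counted from the reactant at its lowest located minimum, wherever nothing else is named. The calculation gives a 7.9 kcal/mol barrier in electronic energy above the reactant at its lowest located minimum at ωB97M-V/def2-TZVP//B3LYP-D3(BJ)/def2-SVP in the gas phase.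

The first step away from the bare electronic energy brings in the zero-point energy, and here the saddle point stands at a 6.1 kcal/mol barrier in electronic energy with zero-point energy above the reactant at its lowest located minimum at ωB97M-V/def2-TZVP//B3LYP-D3(BJ)/def2-SVP in the gas phase. At B3LYP-D3(BJ)/def2-SVP in the gas phase, electronic energy with zero-point energy in place of electronic energy lowers the barrier, counted from the reactant at its lowest located minimum, by 1.8 kcal/mol.

Enthalpy is the next kind of energy. The enthalpy of activation is the difference in enthalpy between the saddle point and the reactant, the heat taken up at constant pressure on the way to the saddle point. For this shift, the computed value is a 5.1 kcal/mol barrier in enthalpy above the reactant at its lowest located minimum at ωB97M-V/def2-TZVP//B3LYP-D3(BJ)/def2-SVP in the gas phase. At B3LYP-D3(BJ)/def2-SVP in the gas phase, enthalpy in place of electronic energy lowers the barrier, counted from the reactant at its lowest located minimum, by 2.8 kcal/mol.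

Free energy comes next, and the harmonic treatment places the saddle point at an 8.1 kcal/mol barrier in free energy (harmonic, 1 atm) above the reactant at its lowest located minimum at ωB97M-V/def2-TZVP//B3LYP-D3(BJ)/def2-SVP in the gas phase. At B3LYP-D3(BJ)/def2-SVP in the gas phase, free energy (harmonic, 1 atm) in place of electronic energy moves the barrier, counted from the reactant at its lowest located minimum, by 0.2 kcal/mol: the two values count as about the same.

The treatment of the low modes is the next choice, and the optimised saddle point then carries a 7.4 kcal/mol barrier in free energy (low modes after Grimme, 1 atm) above the reactant at its lowest located minimum at ωB97M-V/def2-TZVP//B3LYP-D3(BJ)/def2-SVP in the gas phase. At B3LYP-D3(BJ)/def2-SVP in the gas phase, free energy (low modes after Grimme, 1 atm) in place of electronic energy moves the barrier, counted from the reactant at its lowest located minimum, by 0.5 kcal/mol: the two values count as about the same.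

The standard state remains. For the harmonic treatment, the step has an 8.1 kcal/mol barrier in free energy (harmonic, 1 M) above the reactant at its lowest located minimum at ωB97M-V/def2-TZVP//B3LYP-D3(BJ)/def2-SVP in the gas phase. For the low modes after Grimme, it has a 7.4 kcal/mol barrier in free energy (low modes after Grimme, 1 M) above the reactant at its lowest located minimum at ωB97M-V/def2-TZVP//B3LYP-D3(BJ)/def2-SVP in the gas phase.

From where is the barrier counted? Each value so far starts from the zero named above. The minimum at the reactant end of the path is a starting point of its own. The shift then has a 5.2 kcal/mol barrier in electronic energy above the minimum at the reactant end of the path at ωB97M-V/def2-TZVP//B3LYP-D3(BJ)/def2-SVP in the gas phase.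

The step leads to the aminodiene on the right of the drawing.

The step has a reaction energy that comes to -19.9 kcal/mol in electronic energy between the minima at the two ends of the path at B3LYP-D3(BJ)/def2-SVP in the gas phase.

The step has a reaction energy that comes to -25.3 kcal/mol in electronic energy between the minima at the two ends of the path at ωB97M-V/def2-TZVP//B3LYP-D3(BJ)/def2-SVP in the gas phase.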